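The task is to take the step `C[Si](C)(C)O[C@H:6]1[CH:7]=[CH:2][O:3]1>>C[Si](C)(C)O/[CH:6]=[CH:7]/[CH:2]=[O:3]`, name the bonds that change, and follow it along its path to the place and the height of its transition state.

The reactant contains a four-membered ring with one oxygen atom in it. Going round that ring, C6 is joined to C7, C7 to C2, C2 to O3, and O3 back to C6. The ring's double bond lies between C7 and C2, and each of these two carbons carries one hydrogen. C6 is the saturated ring carbon: it carries one hydrogen and a trimethylsilyloxy group, whose oxygen links it to the silicon with its three methyl groups, and it is drawn as a stereocentre. O3 carries nothing besides its two ring bonds.

The right side of the arrow shows an open chain that runs from that same silyloxy oxygen through C6, C7 and C2 to O3. The substituent on C6 stays in place, and C2 has become an aldehyde carbon. Reading the two drawings against each other gives the bond changes. O3-C6 breaks. O3-C2 rises to a double bond. C7-C6 rises to a double bond. C2-C7 drops to a single bond. One bond breaks here and none forms; the other three change their order.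

The step drawn here, read from left to right, is a four-electron ring opening of a 2H-oxete.

What the drawings leave open is how high the barrier stands, where the transition state lies, and how O3-C6 behaves on the way. A word on conventions: unless something else is named, an energy here is an electronic energy at B3LYP-D3(BJ)/def2-SVP in the gas phase, and a barrier is counted from the minimum at the reactant end of the path. Likewise, the bond orders are of Wiberg's kind, in the IAO basis.

The bond to look at here is O3-C6. 2% into the stretch of the path in which the bonds change, the electronic energy at B3LYP-D3(BJ)/def2-SVP in the gas phase stands at 2.1 kcal/mol above the minimum at the reactant end of the path; O3-C6 is 1.58 Å long (bond order 0.78).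

Where does the transition state lie? The transition state comes at 52% of the stretch of the path in which the bonds change. Judged by how far the bond changes have come, the transition state is central.

In how many stages does the path run? The path runs in one stage.

At which point of the stretch does O3-C6 reach the middle of its change? O3-C6 is half changed at 50% of the stretch of the path in which the bonds change.

How high is the barrier? The calculation gives a barrier of 9.8 kcal/mol in electronic energy above the minimum at the reactant end of the path at B3LYP-D3(BJ)/def2-SVP in the gas phase. Beside it stands a barrier of 13.4 kcal/mol in electronic energy above the minimum at the reactant end of the path at ωB97M-V/def2-TZVP//B3LYP-D3(BJ)/def2-SVP in the gas phase.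

C6 and O3 are the atoms to look at once more. 97% into the stretch of the path in which the bonds change, the electronic energy at B3LYP-D3(BJ)/def2-SVP in the gas phase stands at 0.6 kcal/mol above the minimum at the reactant end of the path; O3-C6 is 2.33 Å long (bond order 0.12). The point at 97% of that stretch is not the path's end: its energy stands 30.4 kcal/mol above the minimum at the product end of the path. The step has a -29.8 kcal/mol reaction energy in electronic energy between the minima at the two ends of the path at B3LYP-D3(BJ)/def2-SVP in the gas phase.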